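Notes to self on what "the barrier" means for this cycloaddition. Start from the drawings. The diene `Cl[C:9]1=[CH:2]C[CH:7]=[CH:1]1` is a five-membered ring with a chlorine on C9; its reacting ends are C2, next to the chlorine-bearing carbon, and C7, and both ends are joined to the ring methylene. The other partner, `[CH2:5]=[CH:4]C#N`, carries a cyano group on C4, and C5 is a plain methylene end. C2-C4 forms and C7-C5 forms. C9-C1 rises to a double bond, while C2-C9, C1-C7 and C4-C5 each drop to a single bond. The reacting atoms make a ring of six atoms at the transition state, and its shape is endo.

The forecaster reasoned that the cyano group should pair its alkene well with this diene, and that the chlorine would leave the diene a reasonable partner. It reasoned that a ring-locked diene with close termini should react quickly. For the reaction energy the forecaster argued that pi bonds would be traded for sigma bonds, and it expected a large release of energy.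

Convention for everything below: barriers are counted from the separated molecules; unless something else is named they are given in electronic energy, in the gas phase, at ωB97M-V/def2-TZVP//B3LYP-D3(BJ)/def2-SVP. On that footing the saddle point stands at a barrier of 15.7 kcal/mol in electronic energy above the separated molecules at ωB97M-V/def2-TZVP//B3LYP-D3(BJ)/def2-SVP in the gas phase. The blind forecast of 17.5 kcal/mol for the barrier in electronic energy above the separated molecules at ωB97M-V/def2-TZVP//B3LYP-D3(BJ)/def2-SVP in the gas phase lies 1.8 kcal/mol over the calculated value and counts as a hit. The product side gives a reaction energy of -31.3 kcal/mol in electronic energy between the separate, relaxed molecules of the two sides at ωB97M-V/def2-TZVP//B3LYP-D3(BJ)/def2-SVP in the gas phase. Concerning this second quantity, the blind forecast of -37.0 kcal/mol for the reaction energy in electronic energy between the separate, relaxed molecules of the two sides at ωB97M-V/def2-TZVP//B3LYP-D3(BJ)/def2-SVP in the gas phase lies 5.7 kcal/mol under the calculated value.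

Now the kinds of energy. With vibrations in their ground state I get a barrier of 17.7 kcal/mol in electronic energy with zero-point energy above the separated molecules at ωB97M-V/def2-TZVP//B3LYP-D3(BJ)/def2-SVP in the gas phase. Thermal terms lead to a barrier of 16.8 kcal/mol in enthalpy above the separated molecules at ωB97M-V/def2-TZVP//B3LYP-D3(BJ)/def2-SVP in the gas phase. Next comes a barrier of 30.6 kcal/mol in free energy (harmonic, 1 atm) above the separated molecules at ωB97M-V/def2-TZVP//B3LYP-D3(BJ)/def2-SVP in the gas phase. Treating the soft vibrations differently yields a barrier of 30.9 kcal/mol in free energy (low modes after Grimme, 1 atm) above the separated molecules at ωB97M-V/def2-TZVP//B3LYP-D3(BJ)/def2-SVP in the gas phase. The standard state of a free energy for dissolved species is a fixed reference concentration of one mole per litre for every species, in place of a reference pressure. Converting to it, the calculation has a barrier of 29.0 kcal/mol in free energy (low modes after Grimme, 1 M) above the separated molecules at ωB97M-V/def2-TZVP//B3LYP-D3(BJ)/def2-SVP in the gas phase.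

Finally the starting point of the count. The two partners form a complex on the way in, and from there the same saddle point means a barrier of 20.3 kcal/mol in electronic energy above the complex of the two partners at ωB97M-V/def2-TZVP//B3LYP-D3(BJ)/def2-SVP in the gas phase. The free energy from that zero is a barrier of 25.0 kcal/mol in free energy (harmonic, 1 atm) above the complex of the two partners at ωB97M-V/def2-TZVP//B3LYP-D3(BJ)/def2-SVP in the gas phase.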